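The question is how far along its path the saddle point of the step below lies, and where that places the step among the others of its class.

As drawn, the reaction is `CO[C:2]1=[CH:1][C@@H:4](C)[O:8][C:7](=O)[CH2:3]1>>CO[C:2](/[CH:1]=[CH:4]/C)=[CH2:3].O=[C:7]=[O:8]`. The reactant `CO[C:2]1=[CH:1][C@@H:4](C)[O:8][C:7](=O)[CH2:3]1` is a six-membered ring of five carbons and one oxygen. C2 carries a methoxy group and a double bond to C1. C1 carries one hydrogen and stands between C2 and C4. C4 is a stereocentre: it carries a methyl group and one hydrogen, and its remaining bond runs to the ring oxygen O8. O8 is joined to C7, the carbonyl carbon, whose carbonyl oxygen stays unlabelled. C7 is joined to C3, a methylene carbon, and C3 closes the ring onto C2. So the methoxy-bearing carbon C2 stands directly next to both C1 and C3, and the methyl-bearing carbon C4 stands directly next to both C1 and O8.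

As drawn, from left to right, this step is a retro-hetero-Diels-Alder loss of carbon dioxide from a 3,6-dihydro-2-pyranone to a diene.

Two ring bonds break in this step: C3-C7 and C4-O8. That takes C7, O8 and the carbonyl oxygen out as `O=[C:7]=[O:8]` and leaves C3, C2, C1 and C4 as the open carbon chain of `[CH2:3]=[C:2](/[CH:1]=[CH:4]/C)OC`. The remaining changes are changes of bond order between atoms that are already joined. C3-C2 rises to a double bond. C1-C4 rises to a double bond, drawn trans in the product. C2-C1 drops to a single bond. O8-C7 rises to a double bond, and C7 ends up with two double bonds to oxygen.

In the diene, the methoxy group stays on C2, now an inner carbon of the chain, and C3 is a methylene end. The methyl group stays on C4 at the other end, and C4 has stopped being a stereocentre. The reacting atoms are therefore C1, C2, C3, C4, C7 and O8. The methoxy group on C2, the methyl group on C4 and the carbonyl oxygen on C7 are the groups they bear besides hydrogen.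

Counted from the minimum at the reactant end of the path, the energies are electronic, at B3LYP-D3(BJ)/def2-SVP in the gas phase; how far a bond has come is measured by the share made of its change in Wiberg bond order from end to end of the path. The step has a barrier of 24.7 kcal/mol and a reaction energy of -4.3 kcal/mol. The saddle point in numbers: C3-C7 1.66 Å (bond order 0.75) and C4-O8 2.19 Å (bond order 0.27). On the mean the two breaking bonds have come 46% of their way at the saddle point; the 409 steps of its class computed alike show a median of 53%, eight of ten between 50% and 56%: this step lies under the lower end of that span. These steps split at their median reaction energy, -0.4 kcal/mol: the half with the lower reaction energies has its saddle points at a median of 53%, the other half at 54%: within a point of each other: in this class the two halves do not part; this step is of the half with the lower reaction energies. Beside two other classes computed alike, from the most downhill on, each with its median reaction energy and the median of how far the bonds have come at its saddle points: 165 steps of the kind a Curtius rearrangement: -47.7 kcal/mol, 35%; 43 steps of the kind a retro-Diels-Alder loss of an alkene from a bicyclooctadiene to an arene: -10.3 kcal/mol, 50%; this step's own class, 409 steps: -0.4 kcal/mol, 53%. Over the steps of this step's class the bond in C3-C7's place is the further along at the saddle point in 0 of every 100, the one in C4-O8's place in 100; in 0 the two are level or no call can be made; in this step C4-O8 is the further along. Within 3 points of the median of this step's class: there lie eight of ten or more of its steps, and so much a next step of the class has to allow for. At the more reliable ωB97M-V/def2-TZVP the median reaction energy for the Curtius rearrangement would be about -56 kcal/mol in place of -47.7 kcal/mol.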